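`Cl[C:4]#[N+:1][O-:2].C[CH:7]=[S:5]`

Start with the ring of five atoms in which the bonds change: C4, N1, O2, C7 and S5, in that order around the ring. Here is the reaction as drawn: `Cl[C:4]#[N+:1][O-:2].C[CH:7]=[S:5]>>C[C@@H:7]1[O:2][N:1]=[C:4](Cl)[S:5]1`. As drawn, from left to right, this step is a 1,3-dipolar cycloaddition of a nitrile oxide to a thiocarbonyl group.

Take the left-hand partner, `[O-:2][N+:1]#[C:4]Cl`, and read it atom by atom. The chlorine is bonded to C4, C4 is joined to N1 by a triple bond, and N1 is joined to O2 by a single bond. N1 carries a formal positive charge and O2 a formal negative one. Now the right-hand partner, `C[CH:7]=[S:5]`. C7 bears a methyl group and a hydrogen, and a double bond joins it to S5. You see no formal charge on either of those two atoms.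

Next, the product, `C[C@@H:7]1[O:2][N:1]=[C:4](Cl)[S:5]1`. Two of its ring atoms, C4 and C7, are carbons, and the other three are N1, O2 and S5. C4 of the left-hand partner has ended up bonded to S5 of the right-hand partner, and O2 has ended up bonded to C7. So two bonds form, C4-S5 and O2-C7. S5-C7 drops to a single bond. C4-N1 is drawn triple on the left and double on the right. C7 now has four different groups on it: the methyl group, the hydrogen, O2 and S5. The formal charges on N1 and O2 are gone from the drawing.

Before any number, you need two conventions. Barriers are counted from the complex of the two partners; unless something else is named they are given in electronic energy, in the gas phase, at B3LYP-D3(BJ)/def2-SVP. The charges are IAO charges and the bond orders are of Wiberg's kind, in the IAO basis.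

The path has a single stage. Where does the transition state lie? The transition state comes at 25% of the stretch of the path in which the bonds change. The two forming bonds have made 18% of their change in bond order at the transition state, on average: by that measure (under 40% early, over 60% late) it is early; where it lies on the way, in per cent of the stretch, is another measure.

How high is the climb to it? The calculation gives a barrier of 3.4 kcal/mol in electronic energy above the complex of the two partners at B3LYP-D3(BJ)/def2-SVP in the gas phase. Beside it stands a barrier of 5.8 kcal/mol in electronic energy above the complex of the two partners at ωB97M-V/def2-TZVP//B3LYP-D3(BJ)/def2-SVP in the gas phase.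

Where do C4, S5, O2 and C7 stand further along the path? At 50% of the stretch of the path in which the bonds change the electronic energy at B3LYP-D3(BJ)/def2-SVP in the gas phase is 1.6 kcal/mol below the complex of the two partners, with C4-S5 at 2.29 Å (bond order 0.51), O2-C7 at 2.13 Å (0.41).

And how close do those same pairs of atoms get? At 98% of that stretch the energy is -37.9 kcal/mol, with C4-S5 at 1.89 Å (bond order 0.96), O2-C7 at 1.49 Å (0.89).

Mind you, the point at 98% of that stretch is not the path's end: its energy stands 5.8 kcal/mol above the minimum at the product end of the path. For the step as a whole, you have a reaction energy in electronic energy between the minima at the two ends of the path at B3LYP-D3(BJ)/def2-SVP in the gas phase that comes to -43.7 kcal/mol. B3LYP-D3(BJ)/def2-SVP puts this step's reaction energy too high: on the same geometries ωB97M-V/def2-TZVP gives -53.3 kcal/mol.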